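The ring of atoms in which the bonds change comes from this reaction: `C[CH:7]=[O:8].C/[CH:4]=[CH:9]\O>>C[CH:7]1[O:8][CH:9](O)[CH:4]1C`. A class here gathers steps in which the same bonds change; in this step a carbon-carbon bond forms, a carbon-oxygen bond forms, a carbon-carbon double bond becomes a single bond and a carbon-oxygen double bond becomes a single bond; its fellow members are steps that start from two molecules, from a public data set, recomputed here. The sorting looks at the changing bonds and at which of them share an atom, at nothing beyond in the molecules; the members hold up to 10 non-hydrogen atoms. The reacting atoms C7, O8, C9 and C4 form a ring of four atoms at the saddle point. One molecule, `C[CH:7]=[O:8]`, is acetaldehyde, a carbonyl compound with two carbons. Its C7 bears a methyl group and a hydrogen and is double-bonded to O8, and O8 bears nothing further. The other molecule, `C/[CH:4]=[CH:9]\O`, is an enol with three carbons. Its C9 bears a hydroxyl group and a hydrogen, its C4 bears a methyl group and a hydrogen, and the hydroxyl and methyl groups are drawn on the same side of the double bond C9-C4. C7-C4 forms, and it joins the carbonyl carbon to the methyl-bearing end of the enol. O8-C9 forms, and it joins the carbonyl oxygen to the hydroxyl-bearing end of the enol. C9-C4 drops to a single bond, and C7-O8 drops to a single bond. New in the product, `C[CH:7]1[O:8][CH:9](O)[CH:4]1C`, is a four-membered ring of three carbons and one oxygen: C7 and C4 each bear a methyl group and a hydrogen, C9 bears a hydroxyl group and a hydrogen, and O8 is bonded to two carbons. The two barriers told here count from the separated molecules; in this class two molecules meet at the saddle point; all at B3LYP-D3(BJ)/def2-SVP, geometries and harmonic frequencies too, as ideal gases at 298.15 K and 1 atm each. A free energy of activation holds more than the electronic barrier: the changes in zero-point energy and thermal enthalpy, and the entropy change times minus the temperature. In electronic energy the barrier is 41.8 kcal/mol, in free energy 56.2 kcal/mol: this step's correction comes to +14.4 kcal/mol. By itself the entropy term is +13.6 kcal/mol: two molecules that moved freely are one unit at the saddle point, and that motion is now vibration. Over 181 counted steps of the class: a median correction of +13.7 kcal/mol, +12.1 kcal/mol to +15.3 kcal/mol for four in five; this step's correction lies inside that range. With only the electronic barrier of a further step in hand: add 13.7 kcal/mol, keep 1.6 kcal/mol as margin; at least four of five counted steps lay inside. Tried on this step: 41.8 kcal/mol and 13.7 kcal/mol add up to 55.5 kcal/mol; the calculation gives 56.2 kcal/mol: 0.7 kcal/mol off, inside the margin.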